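The reactant `COC(=O)c1ccc([C:7]2=[C:6](Cl)[C:5](=O)[C:1](=[O:8])[N:4]2C)cc1` is built on a five-membered ring. C1 carries O8 as a carbonyl group and is bonded to N4 and C5. N4 bears a methyl group, C5 is a carbonyl carbon as well, C6 bears chlorine, and C7 bears the 4-(methoxycarbonyl)phenyl group. The partner `C[N:4]1[C:1](=[O:8])[C:5](=O)[C:6](Cl)=[C:7]1c1c(F)c(F)c(F)c(F)c1F` has the identical ring with a pentafluorophenyl group on C7. That group is the one change.

What happens to this ring? The reaction as drawn is `COC(=O)c1ccc([C:7]2=[C:6](Cl)[C:5](=O)[C:1](=[O:8])[N:4]2C)cc1>>COC(=O)c1ccc(/[C:7]([C:6](Cl)=[C:5]=O)=[N:4]\C)cc1.[C-:1]#[O+:8]`. N4-C1 breaks and C1-C5 breaks, and C1 leaves with O8 as carbon monoxide. N4-C7 rises to a double bond, C5-C6 rises to a double bond, C1-O8 rises to a triple bond, and C6-C7 drops to a single bond. The open chain that remains holds an imine at C7 and a ketene at C5.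

Where does the change sit relative to these events? Neither breaking bond touches C7. The varied group stands on C7, and C7 is a direct neighbour of N4, an atom that loses a bond.

What does the exchange of groups on C7 do to the barrier? Energies are given in electronic energy at ωB97M-V/def2-TZVP//B3LYP-D3(BJ)/def2-SVP in the gas phase, unless something else is named, and a barrier is counted from the reactant at its lowest located minimum. In the calculation, from the pentafluorophenyl member to the 4-(methoxycarbonyl)phenyl member the barrier in electronic energy above the reactant at its lowest located minimum at ωB97M-V/def2-TZVP//B3LYP-D3(BJ)/def2-SVP in the gas phase goes up by 1.8 kcal/mol, from 45.6 kcal/mol to 47.4 kcal/mol.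

What do the two transition states look like around N4, the reacting atom beside C7? The optimised structures have 2.17 Å for N4-C1 and 2.27 Å for C1-C5 at the transition state of the pentafluorophenyl member, and 2.16 Å for N4-C1 and 2.31 Å for C1-C5 at the transition state of the 4-(methoxycarbonyl)phenyl member.

How far have the breaking bonds come? By bond order is meant the Wiberg bond order in the IAO basis, at B3LYP-D3(BJ)/def2-SVP. The two members are about the same in the N4-C1 distance, the share of its change in bond order that N4-C1 has made and the share of its change in bond order that C1-C5 has made, all at the transition state.

The distance still open is that of C1-C5. For this bond, C1-C5 at the transition state of the pentafluorophenyl member, 2.27 Å, is shorter than that bond at the transition state of the 4-(methoxycarbonyl)phenyl member, 2.31 Å.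

Where on the path do the two saddle points lie? The transition state is late in both members.

Where does the step end, with carbon monoxide and the open chain apart? The reaction energy in electronic energy between the separate, relaxed molecules of the two sides at ωB97M-V/def2-TZVP//B3LYP-D3(BJ)/def2-SVP in the gas phase for the pentafluorophenyl member, 33.5 kcal/mol, is lower than that for the 4-(methoxycarbonyl)phenyl member, 36.0 kcal/mol.

How far does the barrier hang on the level of theory? The barrier in electronic energy above the reactant at its lowest located minimum at B3LYP-D3(BJ)/def2-SVP in the gas phase for the pentafluorophenyl member, 48.2 kcal/mol, is lower than that for the 4-(methoxycarbonyl)phenyl member, 50.4 kcal/mol.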